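Seeing `COc1ccc([C:6]#[N+:9][CH2-:2])cc1.FC(F)C[C:3]#[CH:4]>>COc1ccc([C:6]2=[N:9][CH2:2][CH:4]=[C:3]2CC(F)F)cc1`, the forecaster thought of a dipole, the three-atom unit C6, N9 and C2, reacting with the triple bond between C3 and C4. As drawn, from left to right, this step is a 1,3-dipolar cycloaddition of a nitrile ylide to an alkyne. Partner A is `[CH2-:2][N+:9]#[C:6]c1ccc(OC)cc1`, which bears C2, C6 and N9, and partner B is `[CH:4]#[C:3]CC(F)F`, which bears C3 and C4. In partner A, C2 is a methylene end with a formal negative charge, N9 carries a formal positive charge, and C6 carries the methoxyphenyl group. In partner B, C3 carries the difluoroethyl group and C4 is the terminal alkyne carbon. Two bonds form, C6-C3 and C2-C4. The product `COc1ccc([C:6]2=[N:9][CH2:2][CH:4]=[C:3]2CC(F)F)cc1` holds a five-membered ring. In that product, C6 and N9 are joined by a double bond, and C3 and C4 by another.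

The forecaster reasoned that the ylide carbon C2 would be the nucleophilic end of the dipole, probably mistakenly, since in a nitrile ylide of this kind that end is usually the nitrile carbon, C6. It reasoned that the methoxyphenyl group on C6 would push electron density into the dipole and raise its occupied frontier orbital. The forecaster judged that the difluoroethyl group on C3 would pull electron density and make the terminal carbon C4 the more electrophilic site. C2-C4 should accordingly be the shorter forming bond at the transition state, and C6-C3 should be clearly longer. The forecaster judged this step to be strongly exothermic. It reasoned that such a step with good orbital matching should have its transition state near the reactant side, with both forming bonds still long. It inferred the height of the barrier from the same argument. It expected an early transition state.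

The level is ωB97M-V/def2-TZVP//B3LYP-D3(BJ)/def2-SVP in the gas phase and the energies are given in electronic energy, unless something else is named; a barrier is counted from the separated molecules. The saddle point on this path has a single imaginary frequency of 341i cm-1. Across the whole step, the calculation finds a reaction energy of -94.7 kcal/mol in electronic energy between the separate, relaxed molecules of the two sides at ωB97M-V/def2-TZVP//B3LYP-D3(BJ)/def2-SVP in the gas phase. For the climb to the saddle point, the computed figure is a 4.6 kcal/mol barrier in electronic energy above the separated molecules at B3LYP-D3(BJ)/def2-SVP in the gas phase. The second figure for the same climb is a 7.3 kcal/mol barrier in electronic energy above the separated molecules at ωB97M-V/def2-TZVP//B3LYP-D3(BJ)/def2-SVP in the gas phase. The blind forecast of 9.0 kcal/mol for the barrier in electronic energy above the separated molecules at ωB97M-V/def2-TZVP//B3LYP-D3(BJ)/def2-SVP in the gas phase lies 1.7 kcal/mol over the calculated value and counts as a hit.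

Part of the cost lies in reshaping the two molecules. The electronic distortion energy of partner A at B3LYP-D3(BJ)/def2-SVP in the gas phase, 9.4 kcal/mol, is larger than that of partner B, 7.3 kcal/mol. Set against this cost stands an electronic interaction energy of -12.0 kcal/mol between the two distorted partners at the transition state at B3LYP-D3(BJ)/def2-SVP in the gas phase. On the frontier orbitals of the separate molecules, the gap from the HOMO of partner A to the LUMO of partner B at B3LYP-D3(BJ)/def2-SVP, 5.9 eV, is smaller than the gap from the HOMO of partner B to the LUMO of partner A at B3LYP-D3(BJ)/def2-SVP, 6.6 eV.

The geometry of the saddle point comes next. The optimised structure has C6-C3 measuring 2.49 Å at the transition state. The forecast of 2.65 Å for C6-C3 is 0.16 Å longer than the calculated value. The second forming bond appears as C2-C4 measuring 2.43 Å. The forecast of 2.25 Å for C2-C4 is 0.18 Å shorter than the calculated value. The two forming bonds are thus closer in length than the forecaster expected. Ring closure ends with C6-C3 measuring 1.50 Å at the product end of the path and C2-C4 measuring 1.50 Å.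

How far the bonds have come is a question of bond orders. Bond orders are Wiberg bond orders in the IAO basis and charges are IAO charges, at B3LYP-D3(BJ)/def2-SVP. The new bonds appear as C6-C3 with a bond order of 0.20 at the transition state and C2-C4 with a bond order of 0.22. Of the bonds already present in the reactants, the structure has C3-C4 with a bond order of 2.64 and C2-N9 with a bond order of 1.48. Measured against the whole path, C6-C3 stands at 19% of its change in bond order, and C2-C4 stands at 21% of its change in bond order. The two forming bonds have made 20% of their change in bond order on average. The blind forecast that the transition state would be early holds: the transition state is early.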